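`c1ccc(O[C@H:5]([CH2:3][CH:8]=[CH2:1])[CH:2]=[CH2:6])cc1>>c1ccc(O/[CH:5]=[CH:2]/[CH2:6][CH2:1][CH:8]=[CH2:3])cc1`

`COc1cccc([C@H:5]([CH2:3][CH:8]=[CH2:1])[CH:2]=[CH2:6])c1>>COc1cccc(/[CH:5]=[CH:2]/[CH2:6][CH2:1][CH:8]=[CH2:3])c1`

The two reactions shown share their class: either one, taken from left to right as drawn, is a Cope rearrangement.

One swap separates the two: a phenoxy group on C5 in the phenoxy member, a 3-methoxyphenyl group on C5 in the 3-methoxyphenyl member. In the phenoxy member an oxygen joins the benzene ring to C5. In the 3-methoxyphenyl member a ring carbon is bonded straight to C5, and the methoxy group stands further off, at the meta position of that ring.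

Left-hand side of each reaction: an open chain of six carbons in the order C1, C8, C3, C5, C2, C6, with a double bond at each end. C5 is a stereocentre there, bearing one hydrogen and the varied group.

Right-hand side of each: an open chain in the order C3, C8, C1, C6, C2, C5, again with a double bond at each end, the one at C5 drawn trans. C1-C6 is the new bond, and C3-C5 is lost. C3-C8 rises to a double bond. C5-C2 rises to a double bond. C1-C8 drops to a single bond. C2-C6 drops to a single bond. The varied group stays on C5 on both sides, now on a chain end.

A reaction energy is, for both members, the difference between the reactant and the product, each at its lowest located minimum, left-hand side subtracted from right-hand side; a difference of 1.0 kcal/mol or less is too close to call; above that, the lower reaction energy is the more negative or less positive one; only the level changes; the reaction energies stay electronic and in the gas phase; the structures of reactants and products were optimised once, at B3LYP-D3(BJ)/def2-SVP, and both levels use them.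

The phenoxy member has a reaction energy of -1.5 kcal/mol at M06-2X/def2-TZVP, the 3-methoxyphenyl member one of -4.1 kcal/mol, so that the 3-methoxyphenyl member lies 2.6 kcal/mol lower.

The reaction energies at ωB97M-V/def2-TZVP are -1.2 kcal/mol (the phenoxy member) and -3.1 kcal/mol (the 3-methoxyphenyl member), so that the 3-methoxyphenyl member lies 1.9 kcal/mol lower.

The difference, the 3-methoxyphenyl member's reaction energy less the phenoxy member's, is what a formal exchange would cost or give: the 3-methoxyphenyl member's reaction forwards together with the phenoxy member's backwards.

The shifts from M06-2X/def2-TZVP to ωB97M-V/def2-TZVP are +0.3 kcal/mol (the phenoxy member) and +1.0 kcal/mol (the 3-methoxyphenyl member); with its sign, the difference is -2.6 kcal/mol before and -1.9 kcal/mol after the change, 0.7 kcal/mol apart.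

For this class the count runs over 263 pairs, which draw on 207 reactions: a reaction energy shifts by 0.4 kcal/mol in the median, a difference by 0.4 kcal/mol (sizes only); eight in ten differences change by 0.7 kcal/mol at most; ranking is possible at M06-2X/def2-TZVP for 187 pairs: at ωB97M-V/def2-TZVP the ranking comes out the same in 167, opposite in none, too close to call in 20; this pair is one of the pairs counted for the class.

For a pair of the class that was not counted, the difference at M06-2X/def2-TZVP serves as the estimate at ωB97M-V/def2-TZVP, to within 0.7 kcal/mol eight times out of ten; in 167 of the 187 ranked pairs the lower member stays the same; single reaction energies are shifted no more than differences in this class: 0.4 kcal/mol against 0.4 kcal/mol in the median; the accuracy of either level is not what these counts test.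

In this pair the difference changes by 0.7 kcal/mol, within the rule's 0.7 kcal/mol; and the 3-methoxyphenyl member keeps the lower reaction energy from M06-2X/def2-TZVP to ωB97M-V/def2-TZVP.

How often such an estimate holds was counted on some computed cases of the class; for further cases it may hold less often.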